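In `COC(=O)[C@H]1[C@H](OC)[C@@H:8]2[CH:7]=[CH:2][C@H:6]1[N:4]=[N:1]2>>COC(=O)[C@H]1[C@H](OC)[CH:8]=[CH:7][CH:2]=[CH:6]1.[N:1]#[N:4]`, C8-N1 and N4-C6 are the two bonds that have to break, and no pair of atoms unbonded on the left becomes bonded on the right. The step drawn here, read from left to right, is a retro-Diels-Alder loss of dinitrogen from the bridged adduct of an azine and an alkene or allene. The left side is one molecule, a bicycle in which a six-membered carbon ring is spanned across opposite corners by a bridge of two nitrogen atoms. That bridge is drawn with a double bond at N1-N4, and it is tied to the carbon ring at C8 and C6 by the two bonds that break. The carbon ring holds one double bond, C2-C7, which drops to a single bond. C8-C7 rises to a double bond, and so does C6-C2. The right side is two molecules. One is `COC(=O)[C@@H]1[CH:6]=[CH:2][CH:7]=[CH:8][C@H]1OC`, a cyclohexadiene whose two double bonds, C8-C7 and C6-C2, are joined through C2-C7. The other is `[N:1]#[N:4]`, dinitrogen, in which N1-N4 has become a triple bond. Beyond the bridge, C6 and C8 each bear a single hydrogen. The ring carbon next to C6 bears the ester group, and the ring carbon next to C8 bears the methoxy group. Everything here is at B3LYP-D3(BJ)/def2-SVP in the gas phase, the geometries and harmonic frequencies too; the two reaction energies told here are taken between the separate, relaxed molecules of the two sides, as the product side's energy less the reactant side's; in this class one molecule becomes two; free energies are for ideal gases at 298.15 K, each species at 1 atm. For this step the calculation gives a reaction energy of -34.1 kcal/mol in electronic energy and of -49.6 kcal/mol in free energy: its correction is -15.5 kcal/mol. One molecule ends as two, so vibration has turned into free motion: the entropy term alone comes to -13.1 kcal/mol; the remaining -2.4 kcal/mol of the correction comes from zero-point energy and thermal enthalpy. Across all classes, over 8,144 computed steps in which one molecule becomes two (none larger than 24 non-hydrogen atoms), -15.1 kcal/mol is the median correction, and from -17.1 kcal/mol to -13.3 kcal/mol lie four in five; without a class to go by, the estimate is the electronic reaction energy less 15.1 kcal/mol, give or take 2.0 kcal/mol. The margin is too narrow for some kinds of splitting, though, which take off about 18 kcal/mol. In this class by itself 538 steps are counted: a median correction of -15.3 kcal/mol, with four in five from -15.8 kcal/mol to -14.9 kcal/mol; this step lies inside that range. The class's rule gives a further step's reaction energy in free energy as its electronic reaction energy less 15.3 kcal/mol, give or take 0.5 kcal/mol, that range's farthest reach from its median; what the margin covers is the correction's spread, not the error of a reaction energy. The coarser rule, worked on this step, gives -49.2 kcal/mol where the calculation has -49.6 kcal/mol: 0.4 kcal/mol apart, inside the coarser rule's margin of 2.0 kcal/mol. With the class's median instead, -34.1 kcal/mol less 15.3 kcal/mol makes -49.4 kcal/mol, 0.2 kcal/mol away from the computed -49.6 kcal/mol, inside the class's margin of 0.5 kcal/mol; here the class's rule comes nearer.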